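Picture yourself in the forecaster's seat. What did it have in front of it? Only the drawn reaction `CC(C)[C@@H:5]([CH2:2][CH:8]=[CH2:3])[CH:9]=[CH2:4]>>CC(C)/[CH:5]=[CH:9]/[CH2:4][CH2:3][CH:8]=[CH2:2]`, the list of bonds that change, and the questions. What did it lack? Every number of the calculation.

Read the structures yourself. In the reactant `CC(C)[C@@H:5]([CH2:2][CH:8]=[CH2:3])[CH:9]=[CH2:4]`, C5 carries an isopropyl group, a vinyl group made of C9 and C4, and an allyl group made of C2, C8 and C3. C2-C5 breaks. C3-C4 forms between the two methylene ends. C5-C9 rises to a double bond and C8-C2 rises to a double bond. C3-C8 drops to a single bond and C9-C4 drops to a single bond. The six reacting atoms make up a ring at the transition state, and its shape is a chair. The product is `CC(C)/[CH:5]=[CH:9]/[CH2:4][CH2:3][CH:8]=[CH2:2]`.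

How did the forecaster get from there to its guesses? The forecaster reasoned that a plain hydrocarbon rearrangement of this kind should pass through an evenly balanced chair, and it expected the two partial bonds to be of roughly similar length. The forecaster thought that the substituent on C5 would tip the balance slightly, so that C2-C5 would be the somewhat longer of the two partial bonds. It expected the transition state to stay central all the same. For the barrier, the forecaster assumed a value like that of the unsubstituted parent, and it expected the alkyl group on C5 to lower that value slightly.

Now to the calculation, geometry before energy. It finds that the path runs in one stage, and the saddle point has a single imaginary frequency of 500i cm-1. How long are the two partial bonds there? The calculation gives 2.12 Å for C3-C4 and 2.10 Å for C2-C5 at the transition state. For scale, it gives C2-C5 measuring 1.55 Å at the reactant end of the path, and C3-C4 measuring 1.55 Å at the product end of the path.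

How far have the bonds changed? A word on definitions is due here: charges are IAO charges and bond orders are Wiberg bond orders in the IAO basis, at B3LYP-D3(BJ)/def2-SVP. The calculation gives a C3-C4 bond order of 0.44 at the transition state and a C2-C5 bond order of 0.47. It also finds that on average the two forming and breaking bonds stand at 48% of their change in bond order. Around the rest of the ring you find a C8-C2 bond order of 1.43, a C5-C9 bond order of 1.40 and a C3-C8 bond order of 1.46, and the ring closes with a C9-C4 bond order of 1.47.

Only now do you need an energy, and a convention with it: energies are given in electronic energy at ωB97M-V/def2-TZVP//B3LYP-D3(BJ)/def2-SVP in the gas phase, unless something else is named, and a barrier is counted from the minimum at the reactant end of the path. How high is the climb? The calculation gives a 37.6 kcal/mol barrier in electronic energy above the minimum at the reactant end of the path at ωB97M-V/def2-TZVP//B3LYP-D3(BJ)/def2-SVP in the gas phase. Does the answer depend on the method? According to the calculation, the same saddle point gives a barrier in electronic energy above the minimum at the reactant end of the path in the gas phase of 31.3 kcal/mol at B3LYP-D3(BJ)/def2-SVP, 30.5 kcal/mol at B3LYP-D3(BJ)/6-31G(d), 35.7 kcal/mol at M06-2X/def2-SVP, 32.8 kcal/mol at PBE0-D3(BJ)/def2-SVP and 37.6 kcal/mol at ωB97M-V/def2-TZVP. And across the whole step the calculation gives a reaction energy of -2.2 kcal/mol in electronic energy between the minima at the two ends of the path at ωB97M-V/def2-TZVP//B3LYP-D3(BJ)/def2-SVP in the gas phase.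

That leaves the verdicts, one guess at a time. On the position of the transition state: the blind forecast that the transition state would be central holds: this is a central transition state. On the breaking bond: the blind forecast of 2.02 Å for C2-C5 at the transition state came out 0.08 Å too short, which counts as a hit. On the forming bond: the forecast of 1.96 Å for C3-C4 came out 0.16 Å too short. On the energy: the blind forecast of 32.0 kcal/mol for the barrier in electronic energy above the minimum at the reactant end of the path at ωB97M-V/def2-TZVP//B3LYP-D3(BJ)/def2-SVP in the gas phase came out 5.6 kcal/mol too low.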